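Start with the groups around the reacting atoms in this reaction: `COC(OC)[C:2](/[CH:5]=[CH:1]\[CH:6]=[CH2:3])=[C:4]=O>>COC(OC)[C:2]1=[CH:5][CH:1]=[CH:6][CH2:3][C:4]1=O`. C4 is the ketene carbon, double-bonded to oxygen and to C2. C2 carries the dimethoxymethyl group, an acetal carbon with two methoxy groups, and is also attached to C5. From C5 the chain runs through C1 and C6 to C3, a methylene end. C5, C1 and C6 each hold one hydrogen, and the acetal is the only substituent on the chain.

Joining C3 to C4 closes a six-membered ring of C2, C5, C1, C6, C3 and C4. The step drawn here, read from left to right, is a six-electron ring closure of a dienylketene to a cyclohexa-2,4-dienone. C4-C3 is the new bond. C2-C5 and C1-C6 each rise to a double bond, while C4-C2, C5-C1 and C6-C3 each drop to a single bond. The oxygen stays on C4 as a ring ketone, and the acetal stays on C2.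

A barrier in a paper is always a barrier at some level, and anyone planning this closure wants to know what that means for the figure. The saddle point and the minima on both sides were optimised at B3LYP-D3(BJ)/def2-SVP, and every other level is a single point on those structures. How high is the barrier at the level that found them? What do the other levels give, and by how much do the figures differ?

What follows is electronic energy at B3LYP-D3(BJ)/def2-SVP in the gas phase wherever nothing else is named, with each barrier counted from the reactant at its lowest located minimum. The closure has to pass a barrier of 9.2 kcal/mol in electronic energy above the reactant at its lowest located minimum at B3LYP-D3(BJ)/def2-SVP in the gas phase. The first single point gives a barrier of 8.6 kcal/mol in electronic energy above the reactant at its lowest located minimum at B3LYP-D3(BJ)/6-31G(d)//B3LYP-D3(BJ)/def2-SVP in the gas phase. A second basis set gives a barrier of 10.5 kcal/mol in electronic energy above the reactant at its lowest located minimum at B3LYP-D3(BJ)/def2-TZVP//B3LYP-D3(BJ)/def2-SVP in the gas phase. A second method, on the same structures, gives a barrier of 8.2 kcal/mol in electronic energy above the reactant at its lowest located minimum at PBE0-D3(BJ)/def2-SVP//B3LYP-D3(BJ)/def2-SVP in the gas phase.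

Now the whole step, from the open-chain ketene to the ring ketone. The calculation finds a reaction energy of -29.0 kcal/mol in electronic energy between the separate, relaxed molecules of the two sides at B3LYP-D3(BJ)/def2-SVP in the gas phase. The first single point has a reaction energy of -29.7 kcal/mol in electronic energy between the separate, relaxed molecules of the two sides at B3LYP-D3(BJ)/6-31G(d)//B3LYP-D3(BJ)/def2-SVP in the gas phase. The second basis set has a reaction energy of -26.3 kcal/mol in electronic energy between the separate, relaxed molecules of the two sides at B3LYP-D3(BJ)/def2-TZVP//B3LYP-D3(BJ)/def2-SVP in the gas phase. The second method has a reaction energy of -33.1 kcal/mol in electronic energy between the separate, relaxed molecules of the two sides at PBE0-D3(BJ)/def2-SVP//B3LYP-D3(BJ)/def2-SVP in the gas phase.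

Back to the barrier, and to the differences, taken in the same sequence. In electronic energy in the gas phase, the change from B3LYP-D3(BJ)/def2-SVP to B3LYP-D3(BJ)/6-31G(d)//B3LYP-D3(BJ)/def2-SVP moves the barrier, counted from the reactant at its lowest located minimum, by 0.7 kcal/mol, which counts as about the same. Next comes the second basis set. In electronic energy in the gas phase, the change from B3LYP-D3(BJ)/def2-SVP to B3LYP-D3(BJ)/def2-TZVP//B3LYP-D3(BJ)/def2-SVP raises the barrier, counted from the reactant at its lowest located minimum, by 1.3 kcal/mol. That leaves the second method. In electronic energy in the gas phase, the change from B3LYP-D3(BJ)/def2-SVP to PBE0-D3(BJ)/def2-SVP//B3LYP-D3(BJ)/def2-SVP lowers the barrier, counted from the reactant at its lowest located minimum, by 1.1 kcal/mol.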